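Groups at the reacting atoms, straight off the drawing: `C[C:9]1=[CH:1][CH2:8][S:5](=O)(=O)[C@H:7]1C>>C/[C:9]([CH:1]=[CH2:8])=[CH:7]/C.O=[S:5]=O`.

As drawn, from left to right, this step is a cheletropic loss of sulfur dioxide from a 3-sulfolene to a diene.

S5 carries two oxygens and is bonded to C8 and C7 in a five-membered ring. C8 is a methylene, with C1 as its other neighbour. C7 holds one hydrogen and a methyl group, and it is a stereocentre as drawn. Next to it stands C9, with a methyl group of its own and a double bond to C1, and C1 has one hydrogen. C8-S5 and C7-S5 break, and S5 leaves with its two oxygens as sulfur dioxide. C8-C1 rises to a double bond, C9-C7 rises to a double bond, and C1-C9 drops to a single bond. In the drawn diene, the methyl groups on C9 and C7 stand trans across C9-C7, and C8 is a terminal methylene.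

Every barrier here is an electronic energy at B3LYP-D3(BJ)/def2-SVP; every structure stays as optimised in the gas phase; a solvent model changes the energy alone; every barrier is taken from the reactant at its lowest located minimum. The barrier of this step is 23.7 kcal/mol in the gas phase, 24.5 kcal/mol in a conductor-like polarizable continuum model of toluene, a shift of +0.8 kcal/mol with the change of medium. In the class as counted, 494 steps, the barrier shifts by a median of +0.7 kcal/mol, in eight of ten steps by +0.1 kcal/mol to +1.2 kcal/mol; this step is one of the counted; it lies within that span. When a further step of the class is taken up, to get the barrier in the conductor-like model of toluene, add 0.7 kcal/mol to the one in the gas phase; the margin that goes with the estimate is 0.6 kcal/mol, the farthest that the span runs from its median; that margin is on the change of medium alone; the margin of this class is larger than half of its median shift (0.6 kcal/mol against 0.7 kcal/mol): in eight of ten counted steps the barrier shifts the same way, by +0.1 kcal/mol at one end and +1.2 kcal/mol at the other. On the present step 23.7 kcal/mol plus 0.7 kcal/mol comes out at 24.4 kcal/mol; computed in the conductor-like model of toluene, the barrier is 24.5 kcal/mol; the gap, 0.1 kcal/mol, lies inside the margin; without the 0.7 kcal/mol of the rule the gap is 0.8 kcal/mol. This step's gas-phase barrier is better taken from ωB97M-V/def2-TZVP, which on the same geometries gives 38.5 kcal/mol.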